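On the diene `FC(F)(F)/[CH:8]=[CH:7]/[CH:9]=[CH2:1]`, a trifluoromethyl group sits on C8, one end of the four-carbon chain, and C8 carries one hydrogen beside it. The other end, C1, is a methylene carbon with no substituent. C7 stands next to C8 and C9 next to C1, each with one hydrogen and no other group. The partner, `COC(=O)[CH:2]=[CH2:4]`, is methyl acrylate: its double bond runs from C2, which carries the methyl ester group and one hydrogen, to C4, a methylene end with no substituent. Two bonds form in this step: C1-C2 joins one end of the diene to the ester-bearing carbon, and C8-C4 joins the other end to the methylene carbon of the alkene. C2-C4 drops to a single bond, C1-C9 and C7-C8 each drop to a single bond, and C9-C7 rises to a double bond. The path taken is endo, and s-cis at the carbonyl group on C2. The product `COC(=O)[C@@H:2]1[CH2:1][CH:9]=[CH:7][C@H:8](C(F)(F)F)[CH2:4]1` has a new six-membered carbon ring, in which C4 is a methylene carbon joining C2 and C8.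

For this reaction's class there is a card (the numbers of one class's reactions, counted together), made from 31 reactions that we computed ourselves; as drawn, each is a Diels-Alder reaction; all of them pair a 1-substituted open-chain diene with a monosubstituted alkene; the card takes, of each reaction, the path that puts the dienophile's carbonyl, cyano or nitro group on its double bond endo (under the diene, towards its two inner carbons) and places the carbon that bears it 1,3 to the diene's substituted carbon on the new ring. Electronic energies throughout, at ωB97M-V/def2-TZVP//B3LYP-D3(BJ)/def2-SVP in the gas phase; barriers are measured from the separated molecules. From 14.6 kcal/mol to 22.4 kcal/mol run the middle eight tenths of the card's barriers; the median of all is 18.5 kcal/mol. Estimating each member by the median of all the others gives a mean absolute error of 3.6 kcal/mol, and 10% of the members come out within two kcal/mol. For this reaction the estimate, the median of the other members, is 18.6 kcal/mol. For this reaction the calculation gives a barrier of 16.7 kcal/mol. Against the card's middle eight tenths this barrier lies inside the span. At 1.9 kcal/mol too high, the estimate's miss is smaller than the card's mean error of 3.6 kcal/mol. Of the two forming bonds the card counts, in each reaction, the shorter and the longer; at the saddle point, eight of ten of the card's reactions show the shorter forming bond (C8-C4 here) at 2.06 Å to 2.15 Å; estimate 2.11 Å, calculation 2.16 Å; eight of ten of the card's reactions show the longer forming bond (C1-C2 here) at 2.33 Å to 2.52 Å; estimate 2.42 Å, calculation 2.38 Å.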